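Two bonds have to change in the reaction `CC(=O)c1ccc(/[C:9](=[CH:7]/[C:5](C)=[O:6])[CH3:1])cc1>>CC(=O)c1ccc([C:9](/[CH:7]=[C:5](/C)[OH:6])=[CH2:1])cc1`: H1-O6 forms and H1-C1 breaks, so that H1 passes from carbon to oxygen. As drawn, from left to right, this step is a [1,5] sigmatropic shift of hydrogen from a methyl group, cis to the carbonyl group, to the oxygen of an enone or enal, giving a dienol.

In the reactant, C1 is the carbon of a methyl group on C9, and C9 is joined by a double bond to C7. C7 is joined to C5, which bears a carbonyl oxygen, O6, and another methyl group. C9 also bears a benzene ring, and the acetyl group para to it carries no labels and is drawn alike on both sides. The five atoms C1, C9, C7, C5 and O6 form the chain along which the drawn bonds are redistributed. In the drawn product, C1-C9 rises to a double bond, C9-C7 drops to a single bond, C7-C5 rises to a double bond and C5-O6 drops to a single bond. O6 then carries the former H1 as a hydroxyl group on C5, C1 stands as a methylene end on C9, and C7 keeps its one hydrogen.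

The drawing leaves open where the transition state lies between the two structures, how high it stands, and how far H1-O6 and H1-C1 have changed at that point. What follows is electronic energy at B3LYP-D3(BJ)/def2-SVP in the gas phase wherever nothing else is named, with each barrier counted from the minimum at the reactant end of the path. By bond order is meant the Wiberg bond order in the IAO basis, by charge the IAO charge.

Along the path the atoms to look at are H1, C1 and O6. The point at 4% of the stretch of the path in which the bonds change has an electronic energy at B3LYP-D3(BJ)/def2-SVP in the gas phase of 10.4 kcal/mol above the minimum at the reactant end of the path, with 1.79 Å for H1-O6 (bond order 0.06), 1.10 Å for H1-C1 (0.87).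

Where does the transition state lie? The transition state comes at 42% of the stretch of the path in which the bonds change. How high does it stand? The calculation gives a 26.4 kcal/mol barrier at B3LYP-D3(BJ)/def2-SVP in the gas phase, in electronic energy, above the minimum at the reactant end of the path. Beside it stands a 28.9 kcal/mol barrier at ωB97M-V/def2-TZVP//B3LYP-D3(BJ)/def2-SVP in the gas phase, in electronic energy, above the minimum at the reactant end of the path. How far have the two bonds changed at that point? At the transition state the two forming and breaking bonds stand, on average, at 53% of their change in bond order; under 40% counts as early and over 60% as late, so it is central; the per cent of the stretch measures something else, the place on the way.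

On the product side of the saddle point, H1-O6 and H1-C1 are again the bonds to look at. The point at 98% of the stretch of the path in which the bonds change has an electronic energy at B3LYP-D3(BJ)/def2-SVP in the gas phase of 14.1 kcal/mol above the minimum at the reactant end of the path, with 0.98 Å for H1-O6 (bond order 0.77), 1.89 Å for H1-C1 (0.07).

From the point at 98% of that stretch the energy has 3.9 kcal/mol yet to fall to the minimum at the product end of the path. The step as drawn carries a 10.2 kcal/mol reaction energy at B3LYP-D3(BJ)/def2-SVP in the gas phase, in electronic energy, between the minima at the two ends of the path.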